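A: The forecaster saw the structures and the bonds that change, and it saw no number from the calculation. The step as drawn: `Cc1ccc(-c2ncnc(Nc3ccc4c(onc4N)c3)[c:1]2[O-:4])cc1.C[CH2:6][Br:9]>>c1c(C)ccc(c1)-c1ncnc([c:1]1[O:4][CH2:6]C)Nc1cc2onc(c2cc1)N.[Br-:9]`. In kind, the step is a displacement of halide from an alkyl halide by an aryloxide.

B: What can anyone read off the drawing?

A: The substrate holds a six-membered ring with two ring nitrogens. O4 is bonded to C1 of that ring and carries the negative charge. C6 is the methylene carbon of the bromoethane and bears Br9. O4-C6 forms and C6-Br9 breaks.

B: What did the forecaster make of the anion?

A: The forecaster reasoned that the charge on O4 would spread into the ring and the wider conjugated framework. It judged that this would make O4 a tame nucleophile, weaker than an ordinary phenoxide.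

B: And the bromide?

A: The forecaster thought the methyl branch next to C6 would make it a little slower than a methyl halide.

B: How did that become a barrier?

A: The forecaster argued that attraction between the ion and the polar halide would offset part of the intrinsic barrier. It expected the electronic energy of the saddle point to lie somewhat above the separated partners for so delocalised an anion. It reasoned that joining two species into one would then cost translational and rotational entropy. The forecaster concluded that these two terms together would fix the barrier.

B: And the bonds?

A: The forecaster pictured O4 attacking C6 from the back and bromide leaving C6. It expected C6-Br9 to be stretched at the transition state, and it expected O4-C6 to be a partial bond there.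

B: Now the calculation. How high does the barrier lie?

A: On the energies, numbers mean gas-phase free energy (low modes treated after Grimme, at 298 K and 1 atm), measured from the isolated molecules, where nothing else is named. Both energies and geometries were produced by a neural network potential, OrbMol v2. The climb comes out as a 21.6 kcal/mol barrier. The blind forecast of 18.0 kcal/mol for the barrier turned out 3.6 kcal/mol too low. The path began from a single starting conformer.

B: What does the saddle point look like?

A: Charges and Wiberg bond orders were taken from GFN2-xTB. The transition state shows an O4-C6 bond order of 0.32 in the transition structure, a C6-Br9 bond order of 0.50 and a C1-O4 bond order of 1.28. Its three reacting atoms make an angle O4-C6-Br9 of 160° at the transition state.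

B: Where is the charge?

A: The substrate has given up charge at the transition state, and the bromoethane has taken up charge at the transition state.

B: Then the breaking bond, in lengths.

A: The bromoethane has C6-Br9 of length 1.97 Å at the reactant end. The saddle point has C6-Br9 measuring 2.49 Å at the saddle point. The forecast of 2.36 Å for C6-Br9 ended up 0.13 Å too short.

B: And the forming bond?

A: The product has O4-C6 of length 1.44 Å at the path's product end. The saddle point has O4-C6 at 2.04 Å in the transition state. The guess of 1.97 Å for O4-C6 ended up 0.07 Å too short. The potential was trained to match ωB97M-V/def2-TZVPD.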